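`C[CH:3]=[N+:7]=[N-:2].C[C:5]#[C:1]c1ccco1`

Which alkyne carbon ends up bonded to C3? I start from the two molecules. One is `C[CH:3]=[N+:7]=[N-:2]`, a diazo compound. C3 carries a methyl group and a hydrogen, N7 stands in the middle of the chain with the positive formal charge, and N2 is the terminal nitrogen with the negative one. The other is `C[C:5]#[C:1]c1ccco1`, an alkyne. C5 carries a methyl group, C1 carries the furan ring, and a triple bond joins them. The chain has two ends, C3 and N2. The triple bond has two ends, C5 and C1. That gives two ways to pair them, and I take them one at a time.

Path 1 is `C[CH:3]=[N+:7]=[N-:2].C[C:5]#[C:1]c1ccco1>>C[C@@H:3]1[N:7]=[N:2][C:1](c2ccco2)=[C:5]1C`. Here C3-C5 forms and N2-C1 forms. The carbon with the furan ring ends up on N2, and the carbon with the methyl group ends up on C3. Path 2 is `C[CH:3]=[N+:7]=[N-:2].C[C:5]#[C:1]c1ccco1>>C[C@H:3]1[N:7]=[N:2][C:5](C)=[C:1]1c1ccco1`. Here C3-C1 forms and N2-C5 forms. Now the carbon with the furan ring is on C3, and the carbon with the methyl group is on N2. Either way two bonds form, and the drawn product has a five-membered ring of C3, N7, N2, C1 and C5. On both paths C3-N7 drops to a single bond and C1-C5 drops from a triple to a double bond. The furan ring is untouched as drawn.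

I have the fork. What is open? How high is the barrier on each path? Which pairing has the lower one? How do the two new bonds compare at each transition state? Where does the charge sit on the alkyne carbons?

I go to the transition states. At each one the reacting atoms form a ring of five atoms. My terms for what I read there: bond orders are Wiberg bond orders in the IAO basis and charges are IAO charges, at B3LYP-D3(BJ)/def2-SVP. Where on its path does each saddle point stand? The transition state is early in both paths.

Now the energies. The level is ωB97M-V/def2-TZVP//B3LYP-D3(BJ)/def2-SVP in the gas phase, the energies are given in electronic energy and a barrier is counted from the separated molecules, unless something else is named. Both paths start from the same two molecules. How high is each barrier? From path 1 to path 2 the barrier in electronic energy above the separated molecules at ωB97M-V/def2-TZVP//B3LYP-D3(BJ)/def2-SVP in the gas phase goes down by 2.8 kcal/mol, from 16.2 kcal/mol to 13.4 kcal/mol. Back to my opening question. Path 2 is favoured over path 1, of the paths computed. Path 2 is the path that joins C3 to C1.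

Next I ask what sets the two transition states apart. I begin with the forming bonds. The two paths are about the same in the mean share of their change in bond order that the two forming bonds have made and the charge on C3, all at the transition state. I note that and move on to what differs. How evenly do the two new bonds form on each path? The synchronicity at the transition state of path 1, 0.80, is smaller than that at the transition state of path 2, 0.89.

Now the charges, beginning at the nitrogen end of the chain. The charge on N2 at the transition state of path 2, -0.12 e, is more negative than that at the transition state of path 1, -0.08 e. Then I turn to the two carbons of the triple bond. On path 1 I find a charge of -0.06 e on C5 at the transition state of path 1 and a charge of -0.11 e on C1. On path 2 I find a charge of -0.12 e on C1 at the transition state of path 2 and a charge of -0.04 e on C5.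

The two products are isomers. They differ in the neighbours of the ring carbon that bears the furan group. How do their energies compare? The reaction energy in electronic energy between the separate, relaxed molecules of the two sides at ωB97M-V/def2-TZVP//B3LYP-D3(BJ)/def2-SVP in the gas phase on path 2, -60.9 kcal/mol, is lower than that on path 1, -59.7 kcal/mol.

My last question is how far the gap hangs on the method. The barrier in electronic energy above the separated molecules at B3LYP-D3(BJ)/def2-SVP in the gas phase on path 2, 10.1 kcal/mol, is lower than that on path 1, 13.3 kcal/mol.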